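`CC[S@@:2](=O)[O:8][CH2:5][C:9]#[C:3]COC`

On S2 of the reactant sit an ethyl group and a doubly bonded oxygen, and on C3 sits a methoxymethyl group, as the drawn step has it: `CC[S@@:2](=O)[O:8][CH2:5][C:9]#[C:3]COC>>CC[S@@:2](=O)(=[O:8])[C:3](COC)=[C:9]=[CH2:5]`.

The step drawn here, read from left to right, is a [2,3] rearrangement of a propargyl sulfinate to an allenyl sulfone.

What joins the reacting atoms in the reactant? S2 is bonded to O8, O8 to the methylene carbon C5, C5 to C9, and C9 by a triple bond to C3.

Which bonds change on the way to the product? C3-S2 forms and C5-O8 breaks. C9-C5 rises to a double bond, and O8-S2 rises to a double bond. C3-C9 drops to a double bond.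

What do these changes make of the carbon chain? In the product, C3 carries the sulfonyl sulfur S2 and the methoxymethyl group, C9 stands between two double bonds with no hydrogen on it, and C5 is a terminal methylene.

What shape do the reacting atoms take at the saddle point? There they form a ring of five atoms: S2, O8, C5, C9 and C3.

Barriers are told in electronic energy, at B3LYP-D3(BJ)/def2-SVP; nothing was optimised in a solvent model: the gas-phase geometries are kept, and the energy in such a model is computed on them as they are; every barrier is taken from the reactant at its lowest located minimum.

From the gas phase to a conductor-like polarizable continuum model of toluene this step's barrier goes from 29.4 kcal/mol to 28.5 kcal/mol, a shift of -0.9 kcal/mol with the change of medium.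

Across the 79 steps counted in this class, the median shift of the barrier is -1.0 kcal/mol; eight of ten lie between -1.6 kcal/mol and -0.7 kcal/mol; this step belongs to those counted and lies within that span.

Turning to a further step of this class, the barrier in the gas phase less 1.0 kcal/mol serves as the estimate of the one in the conductor-like model of toluene, plus or minus 0.6 kcal/mol, the span's greatest distance from the median; such a margin leaves the continuum model's own error aside; more than half of the median shift is margin here (0.6 kcal/mol of 1.0 kcal/mol): the direction carries to a further step, the size much less so.

With this step's own numbers the rule reads 29.4 kcal/mol less 1.0 kcal/mol, or 28.4 kcal/mol; computed in the conductor-like model of toluene, the barrier is 28.5 kcal/mol, and that leaves 0.1 kcal/mol, inside the margin; without the 1.0 kcal/mol of the rule the gap is 0.9 kcal/mol. A basis as small as def2-SVP describes oxidised sulfur poorly. B3LYP-D3(BJ)/def2-SVP puts this step's gas-phase barrier too high: on the same geometries ωB97M-V/def2-TZVP gives 23.4 kcal/mol.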